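`CO[C:7]1=[C:4](OC)[C@@H:5](C)[C:3]1=O`

Notes to self on this small ring. C7 and C4 each carry a methoxy group and share the ring double bond. C5 carries a methyl group and one hydrogen. C3 is the carbonyl carbon, bonded to both C7 and C5.

The step as drawn: `CO[C:7]1=[C:4](OC)[C@@H:5](C)[C:3]1=O>>CO[C:7](/[C:4](OC)=[CH:5]\C)=[C:3]=O`.

The step drawn here, read from left to right, is an electrocyclic ring opening of a cyclobutenone to a vinylketene.

The left side has a four-membered ring of carbons, and the right side has no ring. Reading across, C3-C5 breaks, C3-C7 rises to a double bond, C4-C5 rises to a double bond, and C7-C4 drops to a single bond.

Before any numbers, the blind forecast. The forecaster reasoned that opening the four-membered ring would pay off. It argued that turning a ketone carbonyl into a ketene would cost nearly as much as that gain. The forecaster thought the methoxy group on C7 would make the ketene a little less favourable. The forecaster thought the methoxy group on C4 would help the ketene slightly. It also expected that group to weaken C3-C5 in the reactant. The forecaster reasoned that the two methoxy groups and an outward-turning methyl group would keep the barrier down, but it was mistaken about the methyl, which in the step as drawn turns inward and ends cis to C7. The forecaster concluded that the ketene would lie above the ring in energy.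

Now the numbers. From here on, what follows is electronic energy at ωB97M-V/def2-TZVP on geometries from B3LYP-D3(BJ)/def2-SVP in the gas phase wherever nothing else is named, with each barrier counted from the reactant at its lowest located minimum.

The calculation gives a barrier in electronic energy above the reactant at its lowest located minimum at ωB97M-V/def2-TZVP//B3LYP-D3(BJ)/def2-SVP in the gas phase that comes to 33.9 kcal/mol. On the barrier itself, the blind forecast of 29.0 kcal/mol for the barrier in electronic energy above the reactant at its lowest located minimum at ωB97M-V/def2-TZVP//B3LYP-D3(BJ)/def2-SVP in the gas phase lies 4.9 kcal/mol under the calculated value.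

That was the bare number, so now the other kinds of energy. Next to it stands a barrier in electronic energy with zero-point energy above the reactant at its lowest located minimum at ωB97M-V/def2-TZVP//B3LYP-D3(BJ)/def2-SVP in the gas phase that comes to 32.4 kcal/mol. Then comes a barrier in enthalpy above the reactant at its lowest located minimum at ωB97M-V/def2-TZVP//B3LYP-D3(BJ)/def2-SVP in the gas phase that comes to 32.2 kcal/mol.

The free energy of activation is the free-energy difference between the saddle point and the reactant, the quantity that enters a rate expression. For this step the computed value is a barrier in free energy (harmonic, 1 atm) above the reactant at its lowest located minimum at ωB97M-V/def2-TZVP//B3LYP-D3(BJ)/def2-SVP in the gas phase that comes to 33.0 kcal/mol. A separate treatment of the low modes yields a barrier in free energy (low modes after Grimme, 1 atm) above the reactant at its lowest located minimum at ωB97M-V/def2-TZVP//B3LYP-D3(BJ)/def2-SVP in the gas phase that comes to 32.7 kcal/mol. Last comes the standard state, with a barrier in free energy (harmonic, 1 M) above the reactant at its lowest located minimum at ωB97M-V/def2-TZVP//B3LYP-D3(BJ)/def2-SVP in the gas phase that comes to 33.0 kcal/mol and, beside it, a barrier in free energy (low modes after Grimme, 1 M) above the reactant at its lowest located minimum at ωB97M-V/def2-TZVP//B3LYP-D3(BJ)/def2-SVP in the gas phase that comes to 32.7 kcal/mol.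

Now the starting point of the count. A second zero to note gives a barrier in electronic energy above the minimum at the reactant end of the path at ωB97M-V/def2-TZVP//B3LYP-D3(BJ)/def2-SVP in the gas phase that comes to 33.9 kcal/mol.

Where the step leads is the last question. The path ends with a reaction energy of 20.4 kcal/mol in electronic energy between the minima at the two ends of the path at ωB97M-V/def2-TZVP//B3LYP-D3(BJ)/def2-SVP in the gas phase. The geometry level has a reaction energy of 18.9 kcal/mol in electronic energy between the minima at the two ends of the path at B3LYP-D3(BJ)/def2-SVP in the gas phase. The calculation also has a reaction energy of 17.3 kcal/mol in electronic energy between the separate, relaxed molecules of the two sides at ωB97M-V/def2-TZVP//B3LYP-D3(BJ)/def2-SVP in the gas phase. The blind forecast of 6.0 kcal/mol for the reaction energy in electronic energy between the separate, relaxed molecules of the two sides at ωB97M-V/def2-TZVP//B3LYP-D3(BJ)/def2-SVP in the gas phase lies 11.3 kcal/mol under the calculated value.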